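In `CO[CH2:8][C@@H:7](C)[O:6][CH:1]=[O:3]>>CO/[CH:8]=[CH:7]/C.[O:6]=[CH:1][OH:3]`, C7 carries a methyl group, a hydrogen and the formate oxygen O6, and its neighbour C8 carries a methoxy group and two hydrogens, of which H8 is one.

As drawn, from left to right, this step is an ester pyrolysis (syn elimination of an acid from a carboxylic or carbonic ester).

What stands on each side? The left side is one molecule, the formate ester `COC[C@@H](C)OC=O`. The right side is two: the enol ether `C/C=C/OC`, with its methyl and methoxy groups trans across the double bond as drawn, and formic acid `O=CO`.

Which bonds are gone, and which is new? The C7-O6 bond breaks, and so does the C8-H8 bond. The new bond is H8-O3, the hydroxyl bond of the acid.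

What becomes of the atoms that stay joined? C8-C7 rises to a double bond. O6-C1 also rises to a double bond, and C1-O3 drops to a single bond.

Which ring do the reacting atoms make? H8, C8, C7, O6, C1 and O3 form a ring of six atoms at the transition state.

Electronic energies in the gas phase are used throughout; a reaction energy is the difference between the separate, relaxed molecules of the two sides; the geometries come from B3LYP-D3(BJ)/def2-SVP and stay the same at both levels.

From B3LYP/def2-SVP to B3LYP-D3(BJ)/def2-SVP this step's reaction energy goes from 12.3 kcal/mol to 16.7 kcal/mol, a shift of +4.4 kcal/mol.

Within the class, over 220 counted steps, shifts run from +3.9 kcal/mol to +6.5 kcal/mol in eight cases of ten, with a median of +4.8 kcal/mol; this step is among those counted and lies inside that span.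

Given a further step of the class, the estimate of the reaction energy at B3LYP-D3(BJ)/def2-SVP is the value at B3LYP/def2-SVP plus 4.8 kcal/mol; the margin is 1.7 kcal/mol, as far as that span reaches from the median; such a margin covers the move from one level to the other and says nothing of the error left at the second.

On this step: 12.3 kcal/mol plus 4.8 kcal/mol gives 17.1 kcal/mol; the calculation at B3LYP-D3(BJ)/def2-SVP has 16.7 kcal/mol; 0.4 kcal/mol apart, inside the margin.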